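`O=C1CC[N+:5](=[CH2:1])[N-:9]1.CC(C)O[CH:3]=[CH2:7]`

What the two reactions share is the dipole `[CH2:1]=[N+:5]1CCC(=O)[N-:9]1` and the way it joins an alkene. Its methylene end C1, double-bonded to the positively charged ring nitrogen N5, bonds to the unsubstituted alkene carbon C7. Its negatively charged ring nitrogen N9 bonds to the substituted alkene carbon C3. Two bonds form, C1-C7 and N9-C3, and C1-N5 and C7-C3 each drop to a single bond in the same step. For the isopropoxy member the whole change is drawn as `O=C1CC[N+:5](=[CH2:1])[N-:9]1.CC(C)O[CH:3]=[CH2:7]>>CC(C)O[C@@H:3]1[N:9]2C(=O)CC[N:5]2[CH2:1][CH2:7]1`. The dimethylcarbamoyl member involves the same atoms.

One thing differs: the group on C3. The alkene is `[CH2:7]=[CH:3]OC(C)C` in the isopropoxy member and `[CH2:7]=[CH:3]C(=O)N(C)C` in the dimethylcarbamoyl member. The varied group therefore stands directly on an atom that gains a bond, and C7, which carries hydrogens alone, stands next to that atom. What does this exchange do to the barrier? Does it show at the bond that reaches C3, at the bond that reaches C7, or at both? And where does each reaction end?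

For the energies that come, here the level is ωB97M-V/def2-TZVP//B3LYP-D3(BJ)/def2-SVP in the gas phase, energies are told in electronic energy and a barrier is measured from the separated molecules, save where something else is named. The members are compared by their exo transition states, and the endo ones are left out. Turning to the barrier, from the dimethylcarbamoyl member to the isopropoxy member the barrier in electronic energy above the separated molecules at ωB97M-V/def2-TZVP//B3LYP-D3(BJ)/def2-SVP in the gas phase goes up by 2.5 kcal/mol, from 1.8 kcal/mol to 4.3 kcal/mol.

The group stands on C3. How long is N9-C3 in each transition state? N9-C3 at the transition state of the isopropoxy member, 2.45 Å, is longer than that bond at the transition state of the dimethylcarbamoyl member, 2.38 Å. At the other alkene carbon the question concerns C1-C7, and here C1-C7 at the transition state of the dimethylcarbamoyl member, 2.04 Å, is shorter than that bond at the transition state of the isopropoxy member, 2.15 Å.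

For the progress of each bond, the bond orders are of Wiberg's kind, in the IAO basis, at B3LYP-D3(BJ)/def2-SVP. How far have the two new bonds come? The mean share of their change in bond order that the two forming bonds have made at the transition state of the dimethylcarbamoyl member, 35%, is larger than that at the transition state of the isopropoxy member, 29%. Within each member, which of them has come further? At the transition state of the dimethylcarbamoyl member, C1-C7 is further along than N9-C3, and at the transition state of the isopropoxy member, C1-C7 is further along than N9-C3. Along the path as a whole, the transition state is early in both members. How evenly do the two bonds change? The calculation finds a synchronicity of 0.68 at the transition state of the dimethylcarbamoyl member and a synchronicity of 0.63 at the transition state of the isopropoxy member.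

Where does each step end? The reaction energy in electronic energy between the separate, relaxed molecules of the two sides at ωB97M-V/def2-TZVP//B3LYP-D3(BJ)/def2-SVP in the gas phase for the dimethylcarbamoyl member, -47.8 kcal/mol, and that for the isopropoxy member, -47.6 kcal/mol, are about the same.

Does the C1-C7 distance at the transition state go along with the barrier here?

In this pair the lower barrier in electronic energy above the separated molecules at ωB97M-V/def2-TZVP//B3LYP-D3(BJ)/def2-SVP in the gas phase goes with the shorter C1-C7 distance at the transition state.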